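The forecaster thought first of a cycloaddition in which a four-carbon chain closes onto one double bond of a six-membered ring. The whole change is `F/[CH:8]=[CH:6]/[CH:1]=[CH2:2].O=C1C=C(Cl)C(=O)[CH:4]=[CH:9]1>>O=C1C=C(Cl)C(=O)[C@@H:4]2[C@H:8](F)[CH:6]=[CH:1][CH2:2][C@H:9]12`. As drawn, C2-C9 forms and C8-C4 forms, so that a new six-membered ring is fused to the old one. To fix the names, partner A is `[CH2:2]=[CH:1]/[CH:6]=[CH:8]/F`, which bears C1, C2, C6 and C8, and partner B is `O=C1[CH:9]=[CH:4]C(=O)C(Cl)=C1`, which bears C4 and C9. The fluorine stands on C8, C2 is the methylene end of the chain, and the chlorine stands on the ring double bond that takes no part.

The forecaster reasoned that the two carbonyl groups next to C4 and C9 would make partner B a strong acceptor, and that the chlorine would add to this. It thought that the fluorine would give with one hand and take with the other, so that partner A should be only a mild donor. The polarisation of the two partners was expected to be mild as well. The forecaster judged that the end bearing fluorine would be the more perturbed one, so that C8-C4 should be the longer of the two new bonds at the saddle point. For the barrier, the forecaster argued that an acceptor of this kind should meet a singly substituted chain without great cost, and that the more demanding level would give more than the level of the geometry. With both new bonds still long, and with an energy release expected for the ring closure, the forecaster concluded that the saddle point would come early.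

The geometry comes first. In the calculation the path has a single stage, and the reacting atoms form a ring of six at an endo transition state. The optimised saddle point has C2-C9 at 2.14 Å at the transition state. On this distance, the forecast of 2.15 Å for C2-C9 is 0.01 Å longer than the calculated value and counts as a hit. The other new bond, at the fluorine-bearing carbon, appears with C8-C4 at 2.33 Å. The forecast of 2.40 Å for C8-C4 is 0.07 Å longer than the calculated value and counts as a hit. For reference, the finished ring has C2-C9 at 1.53 Å at the product end of the path and C8-C4 at 1.54 Å.

The next question is what the climb costs. As a convention for what comes next, barriers are counted from the separated molecules; unless something else is named they are given in electronic energy, in the gas phase, at ωB97M-V/def2-TZVP//B3LYP-D3(BJ)/def2-SVP. At the level of the geometry itself the result is a barrier of 6.3 kcal/mol in electronic energy above the separated molecules at B3LYP-D3(BJ)/def2-SVP in the gas phase. This number can be taken apart: the 20.8 kcal/mol of electronic energy to distort partner A, the 10.0 kcal/mol of electronic energy to distort partner B and the electronic interaction energy of -24.5 kcal/mol between them add up to the barrier of 6.3 kcal/mol in electronic energy above the separated molecules at B3LYP-D3(BJ)/def2-SVP in the gas phase. The energy refined on the same geometry is a barrier of 13.3 kcal/mol in electronic energy above the separated molecules at ωB97M-V/def2-TZVP//B3LYP-D3(BJ)/def2-SVP in the gas phase. For the barrier, then, the blind forecast of 16.0 kcal/mol for the barrier in electronic energy above the separated molecules at ωB97M-V/def2-TZVP//B3LYP-D3(BJ)/def2-SVP in the gas phase lies 2.7 kcal/mol over the calculated value. The other side of the path lies at a reaction energy of -45.5 kcal/mol in electronic energy between the separate, relaxed molecules of the two sides at ωB97M-V/def2-TZVP//B3LYP-D3(BJ)/def2-SVP in the gas phase.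

What remains is how far the electrons have moved at the saddle point. A word on definitions: the charges are IAO charges and the bond orders are of Wiberg's kind, in the IAO basis, at B3LYP-D3(BJ)/def2-SVP. Between the two molecules, partner A has given up 0.19 e of charge at the transition state, and partner B has taken up 0.19 e of charge at the transition state. In terms of bond order, C2-C9 has covered 40% of the way to its product bond order at the transition state, and C8-C4 has covered 29% of the way to its product bond order. Over the pair, the two forming bonds have made 34% of their change in bond order on average. The measure of how evenly the six changing bonds move is a synchronicity of 0.85 at the transition state. As to the place of the saddle point on the path, the blind forecast that the transition state would be early holds: the saddle point is early.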